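What sits on the reacting atoms? In `CC(C)(C)[C:2]#[N+:8][N-:7]C` a tert-butyl group stands on C2 and a methyl group on N7, with N8 bonded to both. In `O=C[CH:3]=[CH2:1]` the aldehyde group stands on C3, and C1 is a bare methylene end. C2 and N7 are the two open ends of one molecule, and C1 and C3 are the two alkene carbons of the other. End can meet end in two ways, and nothing has yet been said about which pairing deserves attention.

One way joins C2 to C1 and N7 to C3, the substituted carbon at nitrogen path: `CC(C)(C)[C:2]#[N+:8][N-:7]C.O=C[CH:3]=[CH2:1]>>CC(C)(C)[C:2]1=[N:8][N:7](C)[C@H:3](C=O)[CH2:1]1`. The other way joins C2 to C3 and N7 to C1, the substituted carbon at carbon path: `CC(C)(C)[C:2]#[N+:8][N-:7]C.O=C[CH:3]=[CH2:1]>>CC(C)(C)[C:2]1=[N:8][N:7](C)[CH2:1][C@@H:3]1C=O`.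

What has to happen on each? Two bonds form on either path, and either product holds a five-membered ring with a double bond between C2 and N8. C1-C3 drops to a single bond. The drawings differ in one respect: one product has C3, with its aldehyde group, bonded to N7, and the other has C3 bonded to C2, the carbon that bears the tert-butyl group.

What could be argued from the drawings alone? The forecaster reasoned that C2 would be the nucleophilic end of its molecule. The forecaster expected that C1 would be the electrophilic end of the alkene, remote from the carbonyl. The forecaster argued that pairing these two ends should favour the substituted carbon at nitrogen path. The forecaster reasoned as well that the other path would force the tert-butyl group and the aldehyde group onto adjacent ring atoms. The forecaster expected that the substituted carbon at nitrogen path would have the lower barrier, and it guessed a size for the gap.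

The setting, unless another is named: electronic energy, ωB97M-V/def2-TZVP//B3LYP-D3(BJ)/def2-SVP, the gas phase, with a barrier measured from the separated molecules. The blind forecast that the substituted carbon at nitrogen path would have the lower barrier does not hold: the barrier in electronic energy above the separated molecules at ωB97M-V/def2-TZVP//B3LYP-D3(BJ)/def2-SVP in the gas phase on the substituted carbon at carbon path, -2.0 kcal/mol, is lower than that on the substituted carbon at nitrogen path, -0.5 kcal/mol. The blind forecast of 2.5 kcal/mol for the gap by which the substituted carbon at nitrogen path would lie below the other, both barriers taken in electronic energy above the separated molecules at ωB97M-V/def2-TZVP//B3LYP-D3(BJ)/def2-SVP in the gas phase, came out 4.0 kcal/mol too large.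

A barrier by itself says nothing about what the atoms are doing at the top of the path. What has to be known next is how far apart the reacting atoms stand, and how much of each new bond exists there. The bond orders are of Wiberg's kind, in the IAO basis, at B3LYP-D3(BJ)/def2-SVP.

How far apart are the atoms on the path that joins N7 to C3? The optimised structure has C2-C1 at 2.30 Å and N7-C3 at 2.58 Å at the transition state of the substituted carbon at nitrogen path. How much bonding goes with those distances? C2-C1 has covered 23% of the way to its product bond order, and N7-C3 has covered 12% of the way to its product bond order.

The same two questions go to the path that joins C2 to C3. Here the saddle point has C2-C3 at 2.50 Å and N7-C1 at 2.21 Å at the transition state of the substituted carbon at carbon path. C2-C3 has covered 16% of the way to its product bond order, and N7-C1 has covered 26% of the way to its product bond order.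

Do these structures stand nearer the starting molecules or the products? The transition state is early in both paths.

With both structures in view, what separates the two barriers? The barrier in electronic energy above the separated molecules at ωB97M-V/def2-TZVP//B3LYP-D3(BJ)/def2-SVP in the gas phase of the substituted carbon at carbon path lies 1.5 kcal/mol below that of the substituted carbon at nitrogen path. The substituted carbon at carbon path is favoured over the substituted carbon at nitrogen path, of the paths computed.

A careful reader will want the products too. How do they stand against the separate starting molecules? The reaction energy in electronic energy between the separate, relaxed molecules of the two sides at ωB97M-V/def2-TZVP//B3LYP-D3(BJ)/def2-SVP in the gas phase on the substituted carbon at carbon path, -67.6 kcal/mol, is higher than that on the substituted carbon at nitrogen path, -69.1 kcal/mol.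

One check remains: what does the geometry's own level give for the same two barriers? The barrier in electronic energy above the separated molecules at B3LYP-D3(BJ)/def2-SVP in the gas phase on the substituted carbon at carbon path, -6.6 kcal/mol, is lower than that on the substituted carbon at nitrogen path, -5.2 kcal/mol.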